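Take a look at the two molecules on the board before anyone mentions an energy. You have the diene `C/[CH:4]=[CH:8]/[CH:1]=[CH:2]/C` and the aldehyde `CCC[CH:9]=[O:6]`. What sits on the reacting atoms? Each end of the diene, C4 and C2, carries one methyl group and one hydrogen. The inner carbons, C8 and C1, carry a hydrogen each and are joined to one another. On the aldehyde, C9 carries a propyl group and a hydrogen and is double-bonded to O6, and O6 carries nothing else.

Now write out the whole change: `C/[CH:4]=[CH:8]/[CH:1]=[CH:2]/C.CCC[CH:9]=[O:6]>>CCC[C@@H:9]1[C@@H:4](C)[CH:8]=[CH:1][C@@H:2](C)[O:6]1`. Which bonds have to change? C4-C9 forms and C2-O6 forms, and those are the two new bonds. C9-O6 drops to a single bond, C4-C8 drops to a single bond, C1-C2 drops to a single bond, and C8-C1 rises to a double bond. Count round the product and you pass through C9, C4, C8, C1, C2 and O6: a ring of six atoms with one oxygen in it. The methyl groups stay on C4 and C2, and the propyl group stays on C9.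

Where, then, is the fork? Both paths make these same bonds from the same two molecules. They go by two names, exo and endo, and the name refers to the propyl group on C9. The exo path ends at `CCC[C@H:9]1[O:6][C@H:2](C)[CH:1]=[CH:8][C@@H:4]1C` and the endo path ends at `CCC[C@@H:9]1[O:6][C@H:2](C)[CH:1]=[CH:8][C@@H:4]1C`. The two strings differ at one atom, C9.

What would you predict from the structures alone? A forecaster reasoned that the propyl chain would set the two paths apart, since the aldehyde has no unsaturated group on it. The forecaster argued that the deciding contact would lie at the forming C4-C9 bond. The forecaster reasoned that the exo geometry would put the propyl group and the methyl on C4 in a near-eclipsed contact that would cost energy. The forecaster pictured the chain of the endo geometry clear of that methyl, with weak attractive contact to the diene. It expected that a functional with dispersion would reward that contact. The forecaster expected that the endo path would have the lower barrier, and it guessed a figure for the gap between the two.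

What follows is electronic energy at ωB97M-V/def2-TZVP on geometries from B3LYP-D3(BJ)/def2-SVP in the gas phase, with each barrier counted from the separated molecules, wherever nothing else is named. First the two barriers: the blind forecast that the endo path would have the lower barrier holds: the barrier in electronic energy above the separated molecules at ωB97M-V/def2-TZVP//B3LYP-D3(BJ)/def2-SVP in the gas phase on the exo path, 26.2 kcal/mol, is higher than that on the endo path, 24.1 kcal/mol. Now the size of the gap: the blind forecast of 1.2 kcal/mol for the gap by which the endo path would lie below the other, both barriers taken in electronic energy above the separated molecules at ωB97M-V/def2-TZVP//B3LYP-D3(BJ)/def2-SVP in the gas phase, came out 0.9 kcal/mol too small, which counts as a hit. What is the verdict on the fork? The endo path is favoured over the exo path, of the paths computed, and the barrier in electronic energy above the separated molecules at ωB97M-V/def2-TZVP//B3LYP-D3(BJ)/def2-SVP in the gas phase of the endo path lies 2.1 kcal/mol below that of the exo path.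

Now you can turn to the transition states. The exo transition state and the endo transition state each hold a ring of six reacting atoms. The charges are IAO charges and the bond orders are of Wiberg's kind, in the IAO basis, at B3LYP-D3(BJ)/def2-SVP. Where along the path does each one stand? The transition state is central in both paths. And at the reacting atoms themselves? The two paths are about the same in the mean share of their change in bond order that the two forming bonds have made, the charge on C4, the charge on C2, the charge on C9, the charge on O6 and the synchronicity, all at the transition state.

What about the products of the two paths? The reaction energy in electronic energy between the separate, relaxed molecules of the two sides at ωB97M-V/def2-TZVP//B3LYP-D3(BJ)/def2-SVP in the gas phase on the exo path, -25.4 kcal/mol, and that on the endo path, -26.4 kcal/mol, are about the same. One last comparison of the two barriers: the barrier in electronic energy above the separated molecules at B3LYP-D3(BJ)/def2-SVP in the gas phase on the endo path, 19.8 kcal/mol, is lower than that on the exo path, 21.5 kcal/mol.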